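The bonds to make and break, read off `CS[C@@H:8]([CH2:7][CH:1]=[CH2:6])[CH:3]=[CH2:2]>>CS/[CH:8]=[CH:3]\[CH2:2][CH2:6][CH:1]=[CH2:7]`, are C6-C2, which has to be made, and C7-C8, which has to be broken. As drawn, from left to right, this step is a Cope rearrangement.

The reactant is an open-chain thioether, with no ring anywhere in it. Its centre is C8, a stereocentre that carries four different things: a hydrogen, the sulfur of a methylthio group, a vinyl group and an allyl group. The vinyl group is C3 and C2, with C2 a terminal methylene end. The allyl group runs from C7, a methylene carbon, to C1 and on to C6, the other terminal methylene end. So the reacting carbons read C6, C1, C7, C8, C3, C2: six carbons in a row, a double bond at each end of the row and the bond to be broken in the middle. The sulfur stays on C8 throughout and the methyl stays on the sulfur; neither belongs to the six reacting atoms. At the saddle point those six atoms form a ring of six atoms, a chair.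

The product is open-chain as well. C6-C2 is the new bond, joining the two methylene ends, and C7-C8 is lost. C1-C7 rises to a double bond and C6-C1 drops to a single bond, which makes C7 a new terminal methylene end. C8-C3 rises to a double bond and C3-C2 drops to a single bond. C8 is now an alkene carbon bearing the sulfur and one hydrogen, and the new double bond is drawn with the methylthio group and C2 cis.

Barriers from the reactant at its lowest located minimum, in electronic energy, in the gas phase, on geometries optimised at B3LYP-D3(BJ)/def2-SVP. 35.5 kcal/mol at B3LYP/def2-SVP, 32.7 kcal/mol at B3LYP-D3(BJ)/def2-SVP: this step's barrier moves by -2.8 kcal/mol between the two. For that change the class's median is -2.6 kcal/mol over 506 steps computed alike; eight of ten lie between -5.0 kcal/mol and -1.6 kcal/mol; this step lies inside that span. In eight of ten or more of these steps the class's median, added to the barrier at B3LYP/def2-SVP, gave the barrier at B3LYP-D3(BJ)/def2-SVP to within 2.4 kcal/mol: on a next step of the class computed alike allow for that much. Tried on this step: 32.9 kcal/mol expected, 32.7 kcal/mol found at B3LYP-D3(BJ)/def2-SVP: off by 0.2 kcal/mol, inside the allowance.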